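How do I read this step from its structures, atom by atom?

Start from the groups on the reacting atoms in `O=[C:5]([CH:1]=[N+:7]=[N-:6])[CH2:8]c1ccncc1>>[N:6]#[N:7].O=[C:5]=[CH:1][CH2:8]c1ccncc1`. As drawn, from left to right, this step is a Wolff rearrangement. On the left stands one molecule, a diazo ketone. C5 is the carbonyl carbon: it carries the oxygen and has two carbon neighbours, C1 and C8. C1 carries one hydrogen and the diazo group, whose nitrogens are N7, bonded to C1, and the terminal N6. C8 is a methylene carbon, and its other bond goes to a pyridine ring, at the ring carbon opposite the ring nitrogen. On the right stand two molecules: dinitrogen, made of N6 and N7, and a ketene. C1-N7 breaks, and N6 and N7 leave as dinitrogen. C8, with its ring, passes from C5 to C1: C8-C5 breaks and C8-C1 forms. C5-C1 rises to a double bond, and N7-N6 rises to a triple bond.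

No structure was relaxed in a solvent model: each such model acts on the gas-phase geometries as they are; the zero of every barrier is the reactant at its lowest located minimum; every barrier here is an electronic energy at B3LYP-D3(BJ)/def2-SVP. For this step the calculation gives a barrier of 42.8 kcal/mol in a conductor-like polarizable continuum model of acetonitrile and of 43.4 kcal/mol in the SMD (solvation model based on density) continuum model of acetonitrile, a shift of +0.6 kcal/mol with the change of model. Among the steps counted for the class, 110 in all, the shift of the barrier has +0.6 kcal/mol as its median and +0.3 kcal/mol to +0.8 kcal/mol as the span of eight in ten; this step, itself counted, lies within that span. If a further step of this class is in question, to get the barrier in the SMD model of acetonitrile, add 0.6 kcal/mol to the one in the conductor-like model of acetonitrile; the margin that goes with the estimate is 0.3 kcal/mol (so far does the span reach from its median); the margin tells how well the one model's barrier can stand in for the other's, nothing on either model's accuracy. For the step at hand, 42.8 kcal/mol plus 0.6 kcal/mol gives 43.4 kcal/mol, the very value computed in the SMD model of acetonitrile, to the tenth; with nothing added the gap would be 0.6 kcal/mol. On the same geometries the more reliable ωB97M-V/def2-TZVP puts this step's gas-phase barrier 9.6 kcal/mol lower than B3LYP-D3(BJ)/def2-SVP does.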